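`CC[C:2](=[O:5])[C:4]1=[C:7]([CH3:1])CCCC1>>CC/[C:2]([OH:5])=[C:4]1\CCCC[C:7]1=[CH2:1]`

`C1CC[C:4]([CH:2]=[O:5])=[C:7]([CH3:1])C1>>C1CC/[C:4](=[CH:2]/[OH:5])[C:7](=[CH2:1])C1`

Read from left to right, both reactions drawn here are of one class: each is a [1,5] sigmatropic shift of hydrogen from a methyl group, cis to the carbonyl group, to the oxygen of an enone or enal, giving a dienol.

The single change between the two structures is the group on C2: an ethyl group in the ethyl member, a hydrogen atom in the hydrogen member. The ethyl member starts from a ketone and the hydrogen member from an aldehyde. In each reactant, C4 and C7 are the two carbons of the double bond in a six-membered carbocycle. C4 carries the carbonyl group, with C2 as the carbonyl carbon and O5 as its oxygen, and C7 carries the methyl carbon C1, which holds H1. In both reactions, one bond forms and one breaks: H1-O5 forms and H1-C1 breaks. C1-C7 rises to a double bond, and so does C4-C2. C7-C4 drops to a single bond, and so does C2-O5. The varied group stands on C2, which is directly bonded to O5, the atom that receives H1; C2 itself forms and breaks no bond. Each product is a dienol: O5 is a hydroxyl oxygen on C2, C2 is doubly bonded to the ring atom C4, and C7 bears C1 as a methylene end.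

Either member's barrier starts from the reactant at its lowest located minimum; no lower barrier is named where the two lie within 1.0 kcal/mol; one set of geometries, from B3LYP-D3(BJ)/def2-SVP, serves both kinds of energy, and the harmonic frequencies come from there too; every barrier below is computed at B3LYP-D3(BJ)/def2-SVP in the gas phase; to get the zero-point-corrected energy, the harmonic vibrations' zero-point energy is added to the electronic energy.

In electronic energy one finds a barrier of 28.2 kcal/mol for the ethyl member and of 30.2 kcal/mol for the hydrogen member; the ethyl member's is the lower by 2.0 kcal/mol.

In the zero-point-corrected energy the barrier is 25.4 kcal/mol for the ethyl member and 27.5 kcal/mol for the hydrogen member; the gap is 2.1 kcal/mol, and the lower barrier is the ethyl member's.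

With the change of the kind of energy the ethyl member's barrier moves by -2.8 kcal/mol and the hydrogen member's by -2.7 kcal/mol; taken as the hydrogen member's barrier less the ethyl member's, the gap is +2.0 kcal/mol in electronic energy and +2.1 kcal/mol in the zero-point-corrected energy, a move of 0.1 kcal/mol.

Among 199 counted pairs that 138 reactions of the class form, a single barrier moves by a median of 2.7 kcal/mol, the gap of a pair by a median of 0.1 kcal/mol, signs left aside; eight of ten gaps stay within 0.1 kcal/mol; of the 77 pairs with a called gap in electronic energy the order is the same in the zero-point-corrected energy for 73, the other way round for none and too close to call for 4; this pair is one of those counted.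

For a further pair of this class, the gap in the zero-point-corrected energy is estimated as the gap in electronic energy, plus or minus 0.1 kcal/mol in eight cases of ten; the barriers themselves move at least twice as far: 2.7 kcal/mol in the median against 0.1 kcal/mol; how true the harmonic treatment is lies outside these numbers.

For this pair the gap's move is 0.1 kcal/mol: within the 0.1 kcal/mol that covers eight cases of ten; the ethyl member has the lower barrier in electronic energy and in the zero-point-corrected energy alike: the order holds.

How often such an estimate holds was counted on some computed cases of the class; for further cases it may hold less often.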